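The question is how high the barrier is for the step `COc1cc2c(cc1)N(S(=O)(=O)c1ccc(cc1)-n1ncc([c:7]([Cl:4])c1=O)Cl)CCC2.c1ccn[n-:2]1>>c1nn(-c2ccc(cc2)S(=O)(N2CCCc3c2ccc(OC)c3)=O)c([c:7](-[n:2]2cccn2)c1Cl)=O.[Cl-:4]` and how long the two changing bonds are at its transition state.

A forecaster could see the structures, the bonds that change, the level and the medium. A forecaster could see no number of the calculation. In the drawn reactants C7 carries Cl4, and N2 of the pyrazolide bears the negative charge. C7-N2 forms and C7-Cl4 breaks. What happens here is an attack of an anion at an aromatic carbon that bears a halogen.

The forecaster mistakenly reasoned that negative charge from the attack could flow onto the carbonyl oxygen and the ring nitrogens; with C7 α to the carbonyl, resonance puts it only on the neighbouring chlorine-bearing carbon and the imine-type ring nitrogen. The forecaster argued that the neighbouring chlorine would pull on the ring and that the aryl sulfonyl group would lower the acceptor orbital. The forecaster judged the delocalised pyrazolide less aggressive than an alkoxide or amide anion. It reasoned that a bare anion would meet no penalty in the gas phase. Some cost should remain, since the ring would have to pucker at C7 and the charge of the anion would have to be partly localised. The forecaster expected a shallow or absent adduct, with chloride the better leaving group. The forecaster pictured a nearly concerted transition state with C7 partly pyramidal. Both bonds should be engaged there, with C7-N2 clearly longer than in the product and C7-Cl4 stretched as the nitrogen arrived. The forecaster concluded with one figure for the barrier and one for each changing bond at the transition state.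

Energies and geometries were taken from OrbMol v2 (a neural network potential). Gas-phase electronic energy is meant, counted from the two partners' complex.

The climb comes out as a 9.0 kcal/mol barrier. The blind forecast of 10.5 kcal/mol for the barrier was 1.5 kcal/mol too high. The step as a whole has a -32.0 kcal/mol reaction energy between the minima at either end, with the products still together as one complex. The barrier is counted from a single arrangement and conformer of the partners, and a lower one may exist.

Now the geometry and the bonding of the saddle point. GFN2-xTB gave both the charges and the Wiberg bond orders. The saddle point has C7-N2 with a bond order of 0.37 at the saddle and C7-Cl4 with a bond order of 0.97. The new bond shows C7-N2 measuring 1.99 Å at the saddle point and a C7-N2 distance of 1.40 Å at the product end of the path. The blind forecast of 1.89 Å for C7-N2 in the transition state turned out 0.10 Å too short. The bond to chlorine shows C7-Cl4 of length 1.70 Å at the start of the path and a C7-Cl4 distance of 1.74 Å at the transition state. The forecast of 2.02 Å for C7-Cl4 turned out 0.28 Å too long. The potential was built to copy ωB97M-V with def2-TZVPD. To match DFT on steps of this kind, the energy of the saddle point was lowered by three tenths of a kcal/mol.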